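Notes to self on one step. The forecaster could see the structures, the bonds that change, the level and the medium. What it could not see was any energy, length or bond order from the calculation.

The step as drawn: `COC(=O)[C:1]1=[C:6](Br)[C@@H:5]2CC[C@H:8]1[C:7]2=[O:9]>>COC(=O)[C:1]1=[CH:8]CC[CH:5]=[C:6]1Br.[C-:7]#[O+:9]`.

As drawn, from left to right, this step is a cheletropic loss of carbon monoxide from a cyclic ketone to a diene.

Reading the reactant: it holds a six-membered carbocycle bridged by a ketone carbon. C7 is joined to C5 and to C8 and carries O9. C1 bears the ester group and C6 bears the bromine. C5-C7 and C8-C7 break, C5-C6 and C1-C8 rise to double bonds, C7-O9 rises to a triple bond, and C6-C1 drops to a single bond. C7 and O9 leave as carbon monoxide.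

From these structures alone, the forecaster reasoned that the step should be easy. It expected the bicyclic framework to open readily, a very stable diatomic to form, and the six-membered ring to end as a conjugated diene extended by the ester group. The forecaster concluded that the barrier would sit well below that of an ordinary thermal step.

The forecaster argued that the two breaking bonds would stretch unequally. It reasoned that breaking C8-C7 would put developing radical and allylic character next to C1, and, mistakenly, that conjugation with the ester on C1 would stabilise this distortion (C1 is the middle carbon of that allyl unit, so the radical cannot spread into the ester). The forecaster concluded that C8-C7 would be the longer bond at the transition state. The bromine on C6 was thought to offer less stabilisation to C5, and the forecaster inferred that C5-C7 would be the shorter one. Both bonds should be clearly stretched at the saddle point, the new ring double bonds should be only partly formed, and the carbon-oxygen bond should be short of a triple bond. The forecaster concluded that the transition state would be central.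

Energies next, and the convention for them: the level is ωB97X-D/def2-TZVP//B3LYP-D3(BJ)/def2-SVP in the gas phase and the energies are given in enthalpy, unless something else is named; a barrier is counted from the reactant at its lowest located minimum. The two ends of the step come before the climb, with a 9.1 kcal/mol reaction energy in enthalpy between the separate, relaxed molecules of the two sides at ωB97X-D/def2-TZVP//B3LYP-D3(BJ)/def2-SVP in the gas phase. Now the climb itself: on the geometries optimised at B3LYP-D3(BJ)/def2-SVP, the saddle point's and those of the minima on both sides, the barrier in enthalpy above the reactant at its lowest located minimum in the gas phase comes to 33.2 kcal/mol at B3LYP-D3(BJ)/def2-SVP, 32.4 kcal/mol at B3LYP/6-31G(d), 33.4 kcal/mol at M06-2X/def2-TZVP, 35.8 kcal/mol at ωB97M-V/def2-TZVP and 38.3 kcal/mol at ωB97X-D/def2-TZVP. The blind forecast of 21.0 kcal/mol for the barrier in enthalpy above the reactant at its lowest located minimum at ωB97X-D/def2-TZVP//B3LYP-D3(BJ)/def2-SVP in the gas phase lies 17.3 kcal/mol under the calculated value.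

What does the saddle point look like? Start with one bridge bond, where the optimised structures have C5-C7 measuring 1.55 Å at the reactant end of the path and C5-C7 measuring 2.21 Å at the transition state. The forecast of 2.05 Å for C5-C7 is 0.16 Å shorter than the calculated value.

The other bridge bond comes out in the calculation with C8-C7 measuring 1.54 Å at the reactant end of the path and C8-C7 measuring 2.04 Å at the transition state. The forecast of 2.25 Å for C8-C7 is 0.21 Å longer than the calculated value. Side by side, C5-C7 at the transition state, 2.21 Å, is longer than C8-C7, 2.04 Å. The blind forecast that C8-C7 would be the longer bond does not hold.

Lengths are one measure, and bond orders and charges are the other. For what comes now, charges are IAO charges and bond orders are Wiberg bond orders in the IAO basis, at B3LYP-D3(BJ)/def2-SVP. The bridge bonds stand at a bond order of 0.33 for C5-C7 at the transition state and a bond order of 0.42 for C8-C7. Around the ring, the saddle point carries a bond order of 1.43 for C5-C6, a bond order of 1.32 for C1-C8 and a bond order of 1.32 for C6-C1. The departing unit has a bond order of 2.27 for C7-O9. For the bridge carbon itself, the computed charges are 0.40 e on C7 at the reactant end of the path and 0.20 e on C7 at the transition state.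

The path runs in one stage.

Last question: how far have the breaking bonds come? C5-C7 has made 64% of its change in bond order at the transition state, and C8-C7 has made 54% of its change in bond order. The two breaking bonds have made 59% of their change in bond order on average. The blind forecast that the transition state would be central holds: the transition state is central.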